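Look first at what sits on the reacting atoms in the step as drawn: `CC(=O)O/[CH:7]=[CH:5]\[CH:2]=[CH2:1].C[C:6]#[C:3]C#N>>CC(=O)O[C@@H:7]1[CH:5]=[CH:2][CH2:1][C:6](C)=[C:3]1C#N`. C7 carries the oxygen of the ester group, and C1 is a methylene end. C3 carries the cyano group, and C6 carries a methyl group. Two bonds form, C1-C6 and C7-C3, and the new ring has six atoms. C2-C5 rises to a double bond, while C1-C2 and C5-C7 each drop to a single bond and C3-C6 drops from a triple to a double bond.

The step drawn here, read from left to right, is a Diels-Alder reaction with an alkyne as the dienophile.

What should you look for before any calculation? From these structures one would expect an alkyne to react a bit less readily than a comparable alkene. The forecaster reasoned that the methyl group on C6 should partly counteract the activation by the cyano group. The forecaster thought that the ester group on the diene should help, and that the cost of reaching the s-cis shape should count in the barrier. The reaction itself was expected to be strongly downhill, since two pi bonds would become two sigma bonds.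

How high is the climb? Let us fix the terms first: unless something else is named, barriers are counted from the separated molecules and given in electronic energy, in the gas phase, at ωB97M-V/def2-TZVP//B3LYP-D3(BJ)/def2-SVP. The calculation finds a 27.3 kcal/mol barrier at ωB97M-V/def2-TZVP//B3LYP-D3(BJ)/def2-SVP in the gas phase, in electronic energy, above the separated molecules. The blind forecast of 24.0 kcal/mol for the barrier in electronic energy above the separated molecules at ωB97M-V/def2-TZVP//B3LYP-D3(BJ)/def2-SVP in the gas phase was 3.3 kcal/mol too low.

Now change the kind of energy, one move at a time. Add zero-point energy and you reach a 28.6 kcal/mol barrier at ωB97M-V/def2-TZVP//B3LYP-D3(BJ)/def2-SVP in the gas phase, in electronic energy with zero-point energy, above the separated molecules. Your next stop is a 27.9 kcal/mol barrier at ωB97M-V/def2-TZVP//B3LYP-D3(BJ)/def2-SVP in the gas phase, in enthalpy, above the separated molecules.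

What is a free energy of activation? It is the cost of reaching the saddle point, with heat content and disorder both counted at a chosen temperature.

With harmonic modes you get a 40.7 kcal/mol barrier at ωB97M-V/def2-TZVP//B3LYP-D3(BJ)/def2-SVP in the gas phase, in free energy (harmonic, 1 atm), above the separated molecules. Change the standard state and you find a 38.8 kcal/mol barrier at ωB97M-V/def2-TZVP//B3LYP-D3(BJ)/def2-SVP in the gas phase, in free energy (harmonic, 1 M), above the separated molecules. Its partner with Grimme's low modes is a 39.6 kcal/mol barrier at ωB97M-V/def2-TZVP//B3LYP-D3(BJ)/def2-SVP in the gas phase, in free energy (low modes after Grimme, 1 M), above the separated molecules.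

Next, keep the geometries and change the level. With the saddle point and the minima on both sides kept as optimised at B3LYP-D3(BJ)/def2-SVP, the barrier in electronic energy above the separated molecules in the gas phase comes to 21.2 kcal/mol at B3LYP-D3(BJ)/def2-SVP, 24.3 kcal/mol at B3LYP-D3(BJ)/def2-TZVP, 22.2 kcal/mol at PBE0-D3(BJ)/def2-TZVP, 25.7 kcal/mol at ωB97X-D/def2-SVP and 27.3 kcal/mol at ωB97M-V/def2-TZVP.

What about a solvent around the molecules? Going from the gas phase to the SMD (solvation model based on density) continuum model of acetonitrile at B3LYP-D3(BJ)/def2-SVP, in electronic energy, lowers the barrier, counted from the separated molecules, by 1.3 kcal/mol. Turning to the other solvent, going from the gas phase to the SMD (solvation model based on density) continuum model of toluene at B3LYP-D3(BJ)/def2-SVP, in electronic energy, moves the barrier, counted from the separated molecules, by 0.2 kcal/mol: the two values count as about the same.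

Where does the step lead? The step ends with a reaction energy of -62.2 kcal/mol at ωB97M-V/def2-TZVP//B3LYP-D3(BJ)/def2-SVP in the gas phase, in electronic energy, between the minima at the two ends of the path. You also have a reaction energy of -63.4 kcal/mol at ωB97M-V/def2-TZVP//B3LYP-D3(BJ)/def2-SVP in the gas phase, in electronic energy, between the separate, relaxed molecules of the two sides. The blind forecast of -44.0 kcal/mol for the reaction energy in electronic energy between the separate, relaxed molecules of the two sides at ωB97M-V/def2-TZVP//B3LYP-D3(BJ)/def2-SVP in the gas phase was 19.4 kcal/mol too high.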